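`C[c:7]1oc(=O)[cH:5][cH:2][cH:8]1.CC(=O)[C:9]#[CH:1]`

A methyl group sits on C7 of `C[c:7]1oc(=O)[cH:5][cH:2][cH:8]1`, beside the ring oxygen, and the ring carbonyl carbon sits next to C5; in `CC(=O)[C:9]#[CH:1]`, an acetyl group sits on C9 and a hydrogen on C1; the product is `CC(=O)[C:9]1=[CH:1][C@@H:5]2C(=O)O[C@@:7]1(C)[CH:8]=[CH:2]2`. As drawn, from left to right, this step is a Diels-Alder reaction of a 2-pyrone with an alkyne. In the pyrone, the ring oxygen joins C7 to the carbonyl carbon, and C5, C2 and C8 each bear one hydrogen. The triple bond of the alkyne is C1-C9, and C1 is its terminal carbon. On the product side two bonds are new, C5-C1 and C7-C9, and no bond is broken as drawn. C5-C2 drops to a single bond, C8-C7 drops to a single bond, and C2-C8 rises to a double bond. C1-C9, triple in the alkyne, is double in the product. The product is bicyclic, with C5 and C7 as bridgeheads joined by three bridges of two atoms each: C1 and C9, C2 and C8, and the carbonyl carbon with the ring oxygen. C5 carries a hydrogen, and C7 carries the methyl group. Both bridgeheads are drawn with a defined configuration. A reaction energy is the difference between the separate, relaxed molecules of the two sides; electronic energies in the gas phase are used throughout; one set of geometries, optimised at B3LYP-D3(BJ)/def2-SVP, serves both levels. At B3LYP-D3(BJ)/def2-SVP this step's reaction energy is -38.8 kcal/mol; at ωB97M-V/def2-TZVP it is -40.6 kcal/mol, a shift of -1.8 kcal/mol. Over 389 counted steps of this class, shifts run from -3.2 kcal/mol to -1.2 kcal/mol in eight cases of ten, with a median of -2.1 kcal/mol; this step, one of those counted, lies inside that span. For a further step of this class, the estimate of the reaction energy at ωB97M-V/def2-TZVP is the value at B3LYP-D3(BJ)/def2-SVP less 2.1 kcal/mol, with a margin of 1.1 kcal/mol, that span's farthest reach from its median; the margin tells how well the one level can stand in for the other in this class, not how accurate either is. Applied to this step, the rule turns -38.8 kcal/mol into -40.9 kcal/mol (less 2.1 kcal/mol); at ωB97M-V/def2-TZVP the calculation gives -40.6 kcal/mol; the two values lie 0.3 kcal/mol apart, inside the margin.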